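How high is the climb when these two molecules close into one ring? The step as drawn is `COc1ccc([C:3]#[N+:9][CH2-:2])cc1.FC(F)(F)[C:4]#[N:8]>>COc1ccc([C:3]2=[N:9][CH2:2][N:8]=[C:4]2C(F)(F)F)cc1`.

As drawn, from left to right, this step is a 1,3-dipolar cycloaddition of a nitrile ylide to a nitrile.

Partner A is `[CH2-:2][N+:9]#[C:3]c1ccc(OC)cc1`, which bears C2, C3 and N9, and partner B is `[N:8]#[C:4]C(F)(F)F`, which bears C4 and N8.

Which bonds have to form? Two, by the drawing. C3-C4 forms between the carbon bearing the methoxyphenyl group and the carbon bearing the trifluoromethyl group. C2-N8 forms between the methylene end of partner A and the nitrogen of partner B. The product holds a five-membered ring. No bond is drawn as breaking. C4-N8 is drawn triple in partner B and double in the product, and C3-N9 triple in partner A and double in the product, while C2-N9 is drawn single on both sides.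

How far apart are the reacting atoms at the saddle point? The optimised structure has C3-C4 at 2.26 Å and C2-N8 at 2.54 Å at the transition state, and the saddle point carries a single imaginary frequency of 177i cm-1.

The charges are IAO charges and the bond orders are of Wiberg's kind, in the IAO basis, at B3LYP-D3(BJ)/def2-SVP. How much have the bonds changed at this point? The new pair shows C3-C4 with a bond order of 0.26 at the transition state and C2-N8 with a bond order of 0.16. The bonds already present in the partners show C4-N8 with a bond order of 2.63 and C2-N9 with a bond order of 1.60. Over the whole path, the two forming bonds have made 17% of their change in bond order on average.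

Where does that place the saddle point between the two ends? This is an early transition state, and the path runs in one stage.

Energies enter now. What follows is electronic energy at M06-2X/def2-TZVP on geometries from B3LYP-D3(BJ)/def2-SVP in the gas phase wherever nothing else is named, with each barrier counted from the complex of the two partners.

Which partner gives electrons? The frontier orbitals come in here: the gap from the HOMO of partner A to the LUMO of partner B at B3LYP-D3(BJ)/def2-SVP, 4.3 eV, is smaller than the gap from the HOMO of partner B to the LUMO of partner A at B3LYP-D3(BJ)/def2-SVP, 9.5 eV. At the atoms that meet, C2 shows a charge of -0.25 e on C2 at the reactant end of the path beside a charge of -0.16 e on C2 at the transition state. For N8, the pair is a charge of -0.19 e on N8 at the reactant end of the path beside a charge of -0.26 e on N8 at the transition state.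

What does it cost to bend each partner into shape? The electronic distortion energy of partner A at B3LYP-D3(BJ)/def2-SVP in the gas phase, 7.0 kcal/mol, is smaller than that of partner B, 8.2 kcal/mol. Against that cost stands an electronic interaction energy of -21.4 kcal/mol between the two distorted partners at the transition state at B3LYP-D3(BJ)/def2-SVP in the gas phase.

How high, then, is the climb? The calculation gives a 3.6 kcal/mol barrier in electronic energy above the complex of the two partners at M06-2X/def2-TZVP//B3LYP-D3(BJ)/def2-SVP in the gas phase.

Where does the step end? The ring closes with a reaction energy in electronic energy between the minima at the two ends of the path at M06-2X/def2-TZVP//B3LYP-D3(BJ)/def2-SVP in the gas phase that comes to -64.0 kcal/mol.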